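Which bonds are made and broken in the step `CC(=O)OC[CH2:1][c:9]1[n:6][o:3][c:4](=O)[o:7]1>>CC(=O)OC[CH2:1][N:6]=[C:9]=[O:7].O=[C:4]=[O:3]`, and what stands at the atoms that react? The step drawn here, read from left to right, is a loss of carbon dioxide from a dioxazolone to an isocyanate (the Lossen type). One bond has to be made, C1-N6, and three have to be broken: C1-C9, N6-O3 and C4-O7. C9-O7 and O3-C4 each rise to a double bond. The reactant, `CC(=O)OC[CH2:1][c:9]1[n:6][o:3][c:4](=O)[o:7]1`, is a dioxazolone: a five-membered ring of two carbons, two oxygens and one nitrogen, with a chain on one ring carbon. C1 is a methylene carbon that links the ring, at C9, to a second methylene group, and that second methylene group bears the oxygen of an acetate ester. C9 is the ring carbon between N6 and O7. C4 is the ring carbon between O3 and O7, and it carries a carbonyl oxygen outside the ring. N6 has C9 and O3 as its two neighbours in the reactant. Two molecules stand on the product side. In the isocyanate `CC(=O)OC[CH2:1][N:6]=[C:9]=[O:7]`, C1 has passed from C9 to N6, and C9 stands between N6 and O7 with a double bond to each. Carbon dioxide, `O=[C:4]=[O:3]`, consists of C4, O3 and the carbonyl oxygen that C4 carried in the ring.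

Electronic energies in the gas phase are used throughout; both levels are run on one set of geometries, from B3LYP-D3(BJ)/def2-SVP; each reaction energy is taken between the separate, relaxed molecules of the two sides. This step's reaction energy reads -38.4 kcal/mol at M06-2X/def2-TZVP and -36.7 kcal/mol at ωB97M-V/def2-TZVP, a shift of +1.7 kcal/mol. In this class, with 256 steps counted, the median shift is +1.6 kcal/mol, with eight of ten between +1.4 kcal/mol and +1.9 kcal/mol; among those counted, this step lies inside that span. As to a further step of the class, its reaction energy at M06-2X/def2-TZVP plus 1.6 kcal/mol stands for the one at ωB97M-V/def2-TZVP, with a margin of 0.3 kcal/mol (how far the span above reaches from its median); the margin is on the shift between the two levels alone, not on how accurate either level is. This step by the rule: -38.4 kcal/mol plus 1.6 kcal/mol comes to -36.8 kcal/mol, where ωB97M-V/def2-TZVP gives -36.7 kcal/mol, 0.1 kcal/mol away, inside the margin.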